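Bonds to make, reading from `Brc1ccc([C:2]#[N+:9][S-:8])cc1.CC(C)(C)[C:7]#[CH:3]>>CC(C)(C)[c:7]1[c:2](-c2ccc(Br)cc2)[n:9][s:8][cH:3]1`: C2-C7 and S8-C3, two new sigma bonds, and nothing on the list has to break. As drawn, from left to right, this step is a 1,3-dipolar cycloaddition of a nitrile sulfide to an alkyne.

Notes on the partners. The nitrile sulfide is `[S-:8][N+:9]#[C:2]c1ccc(Br)cc1`: a chain of three atoms, C2, N9 and S8, with C2-N9 drawn as a triple bond, a formal positive charge on N9 and a formal negative charge on S8. The charges cancel, so this partner is neutral overall. The alkyne is `[CH:3]#[C:7]C(C)(C)C`, a terminal one, with C7 and C3 joined by the triple bond. The product is `CC(C)(C)c1csnc1-c1ccc(Br)cc1`, an isothiazole: a five-membered ring holding one sulfur, one nitrogen and three carbons.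

Now the account of the step. Going round the product ring, the atoms run C2, N9, S8, C3, C7 and back to C2. The two new bonds are the links that close this ring: C2-C7 at one end of the old three-atom chain and S8-C3 at the other. C2-N9 is a triple bond in the nitrile sulfide and a ring bond in the product. C7-C3 is a triple bond in the alkyne and a ring bond in the product. Both go down in order, and both stay in place as bonds.

What sits at the reacting atoms, as drawn: C2 carries a phenyl ring with a bromine para to C2. The bromine stands on no reacting atom; the phenyl ring lies between it and C2. N9 and S8 carry no substituent at all. C7 carries a tert-butyl group, whose central carbon is bonded directly to C7 and holds three methyl groups. C3 carries one hydrogen, the terminal hydrogen of the alkyne, and it is still there in the product.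

The pairing as drawn joins the aryl-bearing C2 to the tert-butyl-bearing C7, and the sulfur end S8 to the hydrogen-bearing C3. In the product, then, the bromophenyl and tert-butyl groups stand on adjacent ring carbons, and C3 with its hydrogen stands next to the sulfur.

At B3LYP-D3(BJ)/def2-SVP in the gas phase: electronic energies, counted from the complex of the two partners; a bond's progress is the share made of its change in Wiberg bond order between the path's two ends. 20.4 kcal/mol up to the saddle point, -65.8 kcal/mol from end to end of the path. The saddle point in numbers: C2-C7 2.46 Å (bond order 0.22) and S8-C3 2.58 Å (bond order 0.28). The 205 steps of its class, computed alike, have a median of 18% for how far the two forming bonds have come at the saddle point, and eight of ten lie between 16% and 20%; here it is 20% on the mean: this step lies at the upper edge of that span, within a point of its end. Halved at the median of their reaction energies, -75.4 kcal/mol, these steps show a median of 17% at the saddle points of the more downhill half and of 19% in the other half: in this class the bonds have come less far at the saddle points of the more downhill steps; this step is of the less downhill half. Three classes computed alike, in the order of their median reaction energies, each with that median and with the median of how far the bonds have come at its saddle points: this step's own class, 205 steps: -75.4 kcal/mol, 18%; 299 steps of the kind a 1,3-dipolar cycloaddition of a sulfine (a thiocarbonyl oxide) to an alkene: -30.6 kcal/mol, 37%; 333 steps of the kind a cheletropic loss of carbon monoxide from a cyclic ketone to a diene: +28.4 kcal/mol, 58%. Within 2 points of the median of this step's class: there lie eight of ten or more of its steps, and so much a next step of the class has to allow for; less far the more downhill that next step is. B3LYP-D3(BJ)/def2-SVP puts this step's reaction energy too high: on the same geometries ωB97M-V/def2-TZVP gives -75.0 kcal/mol. At ωB97M-V/def2-TZVP the median reaction energy for this step's class would be about -83 kcal/mol in place of -75.4 kcal/mol. At ωB97M-V/def2-TZVP the median reaction energy for the 1,3-dipolar cycloaddition of a sulfine to an alkene would be about -27 kcal/mol in place of -30.6 kcal/mol.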